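Question: for the addition of `C#CC#N` to `COC(=O)C(C#N)=[N+]=[N-]`, describe how the bonds change along the computed path, where the transition state lies and how high the barrier is.

Answer. The labelled reaction is `COC(=O)[C:8](C#N)=[N+:6]=[N-:5].N#C[C:2]#[CH:4]>>COC(=O)[C@@:8]1(C#N)[N:6]=[N:5][CH:4]=[C:2]1C#N`. Start with the groups that stand on the reacting atoms. In the diazo compound, C8 carries a methyl ester group and a cyano group and is drawn with a double bond to N6. N6 bears the formal positive charge, and the terminal N5 bears the formal negative charge. In the alkyne, C2 carries a cyano group and C4 carries only a hydrogen atom. The two are joined by a triple bond.

The product `COC(=O)[C@@:8]1(C#N)[N:6]=[N:5][CH:4]=[C:2]1C#N` contains a ring of five atoms as drawn, made up of C8, N6, N5, C4 and C2. Two bonds form. C8-C2 is a new bond between the two carbon atoms that bear cyano groups. N5-C4 is a new bond between the terminal nitrogen and the carbon that bears hydrogen. Inside the partners, C8-N6 drops to a single bond, and the triple bond between C2 and C4 is drawn as a double bond in the product. C8 ends with four different neighbours, so it is a stereocentre in the product. At the transition state the reacting atoms form a ring of five atoms, and the ester carbonyl group is s-cis to the reacting C8-N6 double bond.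

Three things are open. Does the path pass through an intermediate? Where on the path does the transition state stand? How high is the barrier, and where does the energy stand at the product end?

Two conventions come before any number. For the bonds, the charges are IAO charges and the bond orders are of Wiberg's kind, in the IAO basis. For the energies, barriers are counted from the complex of the two partners; unless something else is named they are given in electronic energy, in the gas phase, at B3LYP-D3(BJ)/def2-SVP.

On the course of the path, the calculation finds that the path runs in one stage.

Now walk along it from the reactant end, watching the two gaps that have to close, the one from C8 to C2 and the one from N5 to C4. On the way up to the top, 25% into the stretch of the path in which the bonds change, the electronic energy at B3LYP-D3(BJ)/def2-SVP in the gas phase stands at 20.6 kcal/mol above the complex of the two partners; C8-C2 is 2.45 Å long (bond order 0.14), N5-C4 is 2.19 Å long (0.23).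

Where is the top? According to the computed profile, the transition state comes at 38% of the stretch of the path in which the bonds change, and judged by how far the bond changes have come, the transition state is early. The height of that point is a 22.7 kcal/mol barrier in electronic energy above the complex of the two partners at B3LYP-D3(BJ)/def2-SVP in the gas phase. A second energy evaluation on the same geometries gives a 25.7 kcal/mol barrier in electronic energy above the complex of the two partners at ωB97M-V/def2-TZVP//B3LYP-D3(BJ)/def2-SVP in the gas phase.

How do the two new bonds stand relative to one another on the way? In the computed bond orders, C8-C2 reaches half of its change at 57% of the stretch of the path in which the bonds change, while N5-C4 reaches half of its change at 49% of that stretch.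

What remains is the product end of the path, where the thing to look at is the closed ring and the lengths of its two new bonds. There, 99% into the stretch of the path in which the bonds change, the electronic energy at B3LYP-D3(BJ)/def2-SVP in the gas phase stands at 22.2 kcal/mol below the complex of the two partners; C8-C2 is 1.62 Å long (bond order 0.89), N5-C4 is 1.47 Å long (1.06).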